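Two bonds have to be made in `[CH2:7]=[N+:5]=[N-:2].C[C:6]#[C:8]c1ccco1>>C[C:6]1=[C:8](c2ccco2)[CH2:7][N:5]=[N:2]1`: C7-C8 and N2-C6. Neither is there on the left of the arrow, and both stand in the ring on the right. No bond is drawn as broken outright. C7-N5 drops to a single bond, and C8-C6, a triple bond on the left, is a double bond on the right. N5-N2 is drawn double on both sides. As drawn, from left to right, this step is a 1,3-dipolar cycloaddition of a diazo compound to an alkyne.

Now read the atoms one at a time. On the left, C7 is a methylene end with two hydrogens, bound to N5 alone. N5 stands in the middle of the chain and carries a formal positive charge, and N2 at the other end carries a formal negative one. In the alkyne, C6 bears the methyl group and C8 bears the furan ring. Each of C6 and C8 has two neighbours as drawn, and each picks up a third. The drawing joins C7 to C8 and N2 to C6, so the carbon with the methyl group ends up bonded to N2, and the carbon with the furan ring to C7. The right side shows no formal charge. The drawn product carries a five-membered ring. Going round it one meets C6, C8, C7, N5 and N2. Neither the methyl group nor the furan ring is drawn with any bond changed.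

Now the path itself: what follows is electronic energy at B3LYP-D3(BJ)/def2-SVP in the gas phase, with each barrier counted from the complex of the two partners, wherever nothing else is named. For the bonds, the bond orders are of Wiberg's kind, in the IAO basis. C7 and C8, and N2 and C6, are the atoms to watch along the path. At 2% of the stretch of the path in which the bonds change, the electronic energy at B3LYP-D3(BJ)/def2-SVP in the gas phase is 12.0 kcal/mol above the complex of the two partners, with C7-C8 at 2.64 Å (bond order 0.06), N2-C6 at 2.64 Å (0.05).

Where does the transition state lie? The transition state is reached at 31% of the stretch of the path in which the bonds change.

How far have the forming bonds C7-C8 and N2-C6 come there? The two forming bonds have made 25% of their change in bond order at the transition state, on average: by that measure (under 40% early, over 60% late) it is early; where it lies on the way, in per cent of the stretch, is another measure.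

How high does that transition state stand? The step has a barrier of 18.6 kcal/mol above the complex of the two partners, in electronic energy at B3LYP-D3(BJ)/def2-SVP in the gas phase. Beside that figure stands a barrier of 19.6 kcal/mol above the complex of the two partners, in electronic energy at ωB97M-V/def2-TZVP//B3LYP-D3(BJ)/def2-SVP in the gas phase. Along the path the bonds change in one stage.

Once more the atoms to look at are C7, C8, N2 and C6. At 31% of the stretch of the path in which the bonds change, the electronic energy at B3LYP-D3(BJ)/def2-SVP in the gas phase is 18.6 kcal/mol above the complex of the two partners, with C7-C8 at 2.26 Å (bond order 0.29), N2-C6 at 2.35 Å (0.24). The point at 31% of that stretch is not the path's end: its energy stands 69.3 kcal/mol above the minimum at the product end of the path. The step has a -50.7 kcal/mol reaction energy between the minima at the two ends of the path, in electronic energy at B3LYP-D3(BJ)/def2-SVP in the gas phase.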